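Take the reaction as drawn, `Fc1ccc([C:3]2=[CH:5][CH2:4]O[CH2:7]2)cc1>>Fc1ccc(-[c:3]2[cH:5][cH:4]o[cH:7]2)cc1.[H][H]`, and begin with what sits on or next to each reacting atom. C3 carries the para-fluorophenyl group and no hydrogen. C5 is its doubly bonded neighbour and carries one hydrogen. What stands next to C4 and C7? The ring oxygen: it is bonded to both, and each of these two carbons carries two hydrogens as drawn, H4 among those on C4 and H7 among those on C7. The reactant `Fc1ccc([C:3]2=[CH:5][CH2:4]O[CH2:7]2)cc1` is a five-membered ring with one oxygen atom and one carbon-carbon double bond, the one between C3 and C5.

What has to happen to turn that ring into the product side? Count the hydrogens: two of them leave the ring, one from C4 and one from C7, as dihydrogen, `[H][H]`. H4-C4 breaks. C7-H7 breaks. H4-H7 forms, and this new bond joins a hydrogen from C4 to a hydrogen from C7, the two carbons that flank the oxygen.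

And the ring itself? No carbon-carbon bond breaks and none forms, and the ring is still five-membered in the product, the furan `Fc1ccc(-[c:3]2[cH:5][cH:4]o[cH:7]2)cc1`. Each of C4 and C7 keeps one hydrogen. C4-C5 rises to a double bond, C3-C7 rises to a double bond, and C5-C3 drops to a single bond. The para-fluorophenyl group stays on C3, and the oxygen keeps its two ring bonds, to C4 and to C7.

All of these changes belong to this one step. How high is its saddle point, counted from the reactant?

Each number in a solvent rests on single points at the gas-phase geometries, in electronic energy at B3LYP-D3(BJ)/def2-SVP, and is set against the gas phase; the barrier is counted from the minimum at the reactant end of the path; up to 0.5 kcal/mol counts as about the same. The calculation finds a barrier of 51.5 kcal/mol in the gas phase. For acetonitrile, the conductor-like model raises the barrier by 0.2 kcal/mol; SMD raises it by 0.3 kcal/mol: both count as about the same as in the gas phase. For toluene, the conductor-like model raises the barrier by 0.1 kcal/mol; SMD raises it by 0.3 kcal/mol: both count as about the same as in the gas phase. Acetonitrile and toluene leave the barrier about where the other does, 0.1 kcal/mol apart, both in the conductor-like model.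

The charges are IAO charges. The named atoms are, as drawn, the ring carbons C3, C4, C5 and C7 and the hydrogens H4 and H7; at them H4-C4 breaks, C7-H7 breaks, H4-H7 forms, C4-C5 rises to a double bond, C3-C7 rises to a double bond and C5-C3 drops to a single bond. At the transition state the named atoms bear 0.24 e less charge, signs aside, than at the reactant end of the path. Take 100 steps computed alike whose named atoms bear over 0.10 e less charge, signs aside, at the transition state: acetonitrile in the conductor-like model lowers the barrier in 31 of them, leaves it about the same in 36 and raises it in 33; this step is among the 36 with about the same barrier; in SMD acetonitrile leaves this step's barrier about the same.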